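Start with the groups on and beside the reacting atoms, and read them off this drawing: `Fc1cccc([C@:3]23O[C@H:4]([CH:5]=[CH:7]2)[C:9](C(F)(F)F)=[C:1]3C(F)(F)F)c1>>Fc1cccc(-[c:3]2o[cH:4][c:9](C(F)(F)F)[c:1]2C(F)(F)F)c1.[CH:7]#[CH:5]`. As drawn, from left to right, this step is a retro-Diels-Alder loss of an alkyne from a 7-oxanorbornadiene to a furan. What sits on C3? A meta-fluorophenyl group, and C3 also carries the bridging oxygen, C1 and C7. And on C4? One hydrogen, along with the same oxygen, C9 and C5. Now look at the atoms next to these two. C1 and C9 each bear a trifluoromethyl group and share a double bond, while C5 and C7 each bear a hydrogen and share the second double bond of the molecule.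

What, then, is the whole molecule on the left? It is the bicycle `Fc1cccc([C@@:3]23[CH:7]=[CH:5][C@@H:4](O2)[C:9](C(F)(F)F)=[C:1]3C(F)(F)F)c1`, with C3 and C4 as its bridgehead carbons and three bridges between them: the oxygen, the C1-C9 unit and the C5-C7 unit. On the right you have two molecules. One is the furan `Fc1cccc(-[c:3]2o[cH:4][c:9](C(F)(F)F)[c:1]2C(F)(F)F)c1`, with the meta-fluorophenyl group on C3, trifluoromethyl groups on C1 and C9, and a hydrogen on C4. The other is acetylene, `[CH:7]#[CH:5]`, made of C5 and C7.

Which bonds are gone? C3-C7 breaks, and C4-C5 breaks. Which are new? You will find no pair of atoms joined on the right that was unjoined on the left. The remaining changes are changes of drawn order within pairs: C5-C7 rises to a triple bond, C3-C1 rises to a double bond, C9-C4 rises to a double bond, and C1-C9 drops to a single bond.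

By reaction energy is meant the difference between the separate, relaxed molecules of the two sides; the geometries come from B3LYP-D3(BJ)/def2-SVP and stay the same at both levels; the comparison is of electronic energies in the gas phase. This step's reaction energy reads 9.0 kcal/mol at M06-2X/def2-TZVP and 14.6 kcal/mol at ωB97M-V/def2-TZVP; the shift is +5.6 kcal/mol. Over 242 counted steps of this class, shifts run from +3.7 kcal/mol to +5.5 kcal/mol in eight cases of ten, with a median of +4.5 kcal/mol; this step is among those counted and lies over that span. For a further step in this class, its reaction energy at M06-2X/def2-TZVP plus 4.5 kcal/mol stands for the one at ωB97M-V/def2-TZVP, usually to within 1.0 kcal/mol, as far as that span reaches from the median; such a margin covers the move from one level to the other and says nothing of the error left at the second. On this step: 9.0 kcal/mol plus 4.5 kcal/mol gives 13.5 kcal/mol; the calculation at ωB97M-V/def2-TZVP has 14.6 kcal/mol, a gap of 1.1 kcal/mol, outside the margin.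

How often such an estimate holds was counted on some computed cases of the class; for further cases it may hold less often.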